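`COc1ccc([C:6]2=[CH:5][C@@H:8]3[O:9][C:11](=O)[C@@:1]2(F)[CH:2]=[CH:3]3)cc1`

Start at the two bridgehead carbons, which carry the bonds that must break: C1 bears a fluorine, C8 bears a hydrogen, and C6, right next to C1, bears a para-methoxyphenyl group, as the reaction shows: `COc1ccc([C:6]2=[CH:5][C@@H:8]3[O:9][C:11](=O)[C@@:1]2(F)[CH:2]=[CH:3]3)cc1>>O=[C:11]=[O:9].COc1ccc(-[c:6]2[c:1](F)[cH:2][cH:3][cH:8][cH:5]2)cc1`. The step drawn here, read from left to right, is a retro-Diels-Alder loss of carbon dioxide from the bicyclic adduct of a 2-pyrone and an alkyne. The starting material is a bicycle with C1 and C8 as its bridgeheads, joined by three bridges: the alkene C2-C3, the alkene C6-C5 and the lactone unit of C11 and O9. In that lactone, C11 is the carbonyl carbon, bonded to C1, and O9 is the ring oxygen, bonded to C8. C1 holds no hydrogen: its four partners are the fluorine, C2, C6 and C11. C2, C3 and C5 each carry one hydrogen. On the product side stand two molecules. One is carbon dioxide, made up of C11, O9 and the former carbonyl oxygen. The other is a fluorinated biaryl: a benzene ring of C6, C1, C2, C3, C8 and C5, with the fluorine on C1 and the para-methoxyphenyl group on C6. Two bonds break, C1-C11 and C8-O9, and no new bond joins atoms that were apart in the starting material. O9-C11 rises to a double bond. C1-C2, C1-C6, C3-C8 and C8-C5, drawn single in the bicycle, gain double-bond character as bonds of the benzene ring. C2-C3 and C6-C5, drawn double in the bicycle, are ring bonds of the benzene on the product side. Both levels are run on one set of geometries, from B3LYP-D3(BJ)/def2-SVP; electronic energies in the gas phase are used throughout; reaction energies are differences between the separate, relaxed molecules of the two sides. For this step the calculation gives a reaction energy of -50.0 kcal/mol at B3LYP-D3(BJ)/def2-SVP and of -55.4 kcal/mol at B3LYP-D3(BJ)/def2-TZVP: the reaction energy shifts by -5.4 kcal/mol. Over 367 counted steps of this class, the shift has its median at -5.2 kcal/mol; -6.1 kcal/mol to -4.8 kcal/mol holds eight of ten; this step is among those counted and lies inside that span. For a further step in this class, take 5.2 kcal/mol off the value at B3LYP-D3(BJ)/def2-SVP, and the result estimates that step's reaction energy at B3LYP-D3(BJ)/def2-TZVP, with a margin of 0.9 kcal/mol, that span's farthest reach from its median; that margin is on the change of level alone. On this step: -50.0 kcal/mol less 5.2 kcal/mol gives -55.2 kcal/mol; the value computed at B3LYP-D3(BJ)/def2-TZVP is -55.4 kcal/mol; the two values lie 0.2 kcal/mol apart, inside the margin. B3LYP-D3(BJ)/def2-TZVP puts this step's reaction energy too low: on the same geometries ωB97M-V/def2-TZVP gives -46.5 kcal/mol.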